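`C[C:4](C)([N:9]=[C:6](N)N)[OH:2]`

Two methyl groups, the hydroxyl oxygen O2 and the nitrogen N9 sit on C4 of the reactant, and C6, joined to N9 by a double bond, carries two amino groups. The step as drawn is `C[C:4](C)([N:9]=[C:6](N)N)[OH:2]>>C[C:4](C)=[N:9][C:6](N)(N)[OH:2]`. The steps of its class are taken from two public data sets and computed anew: those in which the same pattern of bonds between the same elements forms, breaks and changes in order.

The reactant `C[C:4](C)([OH:2])[N:9]=[C:6](N)N` is a guanidine whose doubly bonded nitrogen N9 carries C4 as its one substituent. C4 bears no hydrogen: its four neighbours are two methyl carbons, one oxygen and one nitrogen. C6 has three nitrogen neighbours and, in the reactant, no oxygen. O2 carries the one hydrogen of the hydroxyl group and stands three bonds from C6, along the chain O2, C4, N9, C6. Both species are neutral as drawn and have the same atoms, so the step is an isomerisation.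

One bond breaks and one forms: C4-O2 breaks and C6-O2 forms, so the hydroxyl group passes from C4 to C6 with its hydrogen still on O2. In the same step C6-N9 drops to a single bond and C4-N9 rises to a double bond. The methyl groups and amino groups keep their bonds as drawn, and N9 carries no hydrogen at either end of the step. At the saddle point the reacting atoms O2, C4, N9 and C6 form a ring of four atoms. The product `C[C:4](C)=[N:9][C:6](N)(N)[OH:2]` is an imine at C4, which now bears its two methyl groups and the double bond to N9, and C6 now bears two amino groups, the hydroxyl group and N9, each through a single bond.

Both barriers are electronic energies in the gas phase, counted from the minimum at the reactant end of the path, on geometries from B3LYP-D3(BJ)/def2-SVP. At B3LYP/def2-SVP this step's barrier is 64.5 kcal/mol, at B3LYP-D3(BJ)/def2-SVP 63.4 kcal/mol: a move by -1.1 kcal/mol. Over 72 steps of the class, computed alike, that change has a median of -0.7 kcal/mol; its middle eight tenths run from -1.3 kcal/mol to -0.2 kcal/mol: this step lies inside that span. The barrier at B3LYP/def2-SVP with the class's median added came within 0.6 kcal/mol of the barrier at B3LYP-D3(BJ)/def2-SVP in eight of ten or more of these steps: allow for as much on a next step of the class. This step's own sum, 63.8 kcal/mol, misses its barrier at B3LYP-D3(BJ)/def2-SVP by 0.4 kcal/mol: within the allowance; taken as it is, the barrier at B3LYP/def2-SVP misses that at B3LYP-D3(BJ)/def2-SVP by 1.1 kcal/mol; this step is one of the 72 steps counted.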